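`Fc1cc(F)cc(/[C:3]([CH:8]=[CH2:5])=[CH:7]/[CH:4]=[CH:6]\[CH3:9])c1>>Fc1cc(F)cc([C:3](=[CH:8]/[CH3:5])/[CH:7]=[CH:4]\[CH:6]=[CH2:9])c1`

`CC(C)(C)O/[C:3]([CH:8]=[CH2:5])=[CH:7]/[CH:4]=[CH:6]\[CH3:9]>>CC(C)(C)O[C:3](=[CH:8]/[CH3:5])/[CH:7]=[CH:4]\[CH:6]=[CH2:9]`

Each of the two reactions drawn here, read from left to right, is a [1,7]-sigmatropic hydrogen shift.

The only thing that differs between the two drawings is the group on C3. The 3,5-difluorophenyl member has a phenyl ring there, joined through carbon and carrying two fluorines, and the tert-butoxy member has an oxygen there that links C3 to a tert-butyl group. The rest is the same open chain of seven carbons in both molecules, running C5, C8, C3, C7, C4, C6, C9. Each starting molecule is a triene, with C9 a methyl carbon at one end of that chain and C5 a methylene end at the other.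

The same bonds change in both reactions. H9-C9 breaks and H9-C5 forms, which carries H9 from one end of the chain to the other. C8-C5 drops to a single bond and C3-C8 rises to a double bond; C7-C3 drops to a single bond and C4-C7 rises to a double bond; C6-C4 drops to a single bond and C9-C6 rises to a double bond.

The changed group sits on C3, which holds neither bond to H9. C8 lies between C3 and C5, while C7, C4 and C6 lie between C3 and C9. The bond from C3 to the group stays a single bond in both reactions. Each product is again a triene of the same seven carbons, now with a methyl carbon at C5 and a methylene end at C9.

A gap is called only where it is larger than 1.0 kcal/mol; for either member a barrier is the height above the reactant at its lowest located minimum; one set of geometries, from B3LYP-D3(BJ)/def2-SVP, serves both levels; electronic energy and the gas phase apply to every barrier here.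

The 3,5-difluorophenyl member's barrier stands at 23.7 kcal/mol and the tert-butoxy member's at 25.3 kcal/mol at B3LYP/def2-SVP; between the two lies a gap of 1.6 kcal/mol, the 3,5-difluorophenyl member being the lower.

The barriers at B3LYP-D3(BJ)/def2-SVP are 21.7 kcal/mol for the 3,5-difluorophenyl member and 22.9 kcal/mol for the tert-butoxy member; between the two lies a gap of 1.2 kcal/mol, the 3,5-difluorophenyl member being the lower.

Between B3LYP/def2-SVP and B3LYP-D3(BJ)/def2-SVP the two barriers move by -2.0 kcal/mol (the 3,5-difluorophenyl member) and -2.4 kcal/mol (the tert-butoxy member); the tert-butoxy member's barrier less the 3,5-difluorophenyl member's makes a gap of +1.6 kcal/mol before the change and of +1.2 kcal/mol after, a move of 0.4 kcal/mol.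

With 165 pairs of 68 reactions of this class counted, by size, the median move is 2.3 kcal/mol for a barrier and 0.3 kcal/mol for a gap, and eight gaps of ten move by 0.5 kcal/mol or less; of the 95 pairs with a called gap at B3LYP/def2-SVP the order is the same at B3LYP-D3(BJ)/def2-SVP for 89, the other way round for 1 and too close to call for 5; this pair is one of those counted.

As for a further pair of this class, what the gap is at B3LYP/def2-SVP serves as the estimate at B3LYP-D3(BJ)/def2-SVP, and eight of ten stay within 0.5 kcal/mol of that; a barrier by itself moves by 2.3 kcal/mol in the median, at least twice as far as a gap (0.3 kcal/mol); what is counted is what the change of level does to a pair's gap, not the error of either level.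

With 0.4 kcal/mol, the move of this pair's gap lies within the allowance of 0.5 kcal/mol; the order of the two holds, with the 3,5-difluorophenyl member the lower at B3LYP/def2-SVP as at B3LYP-D3(BJ)/def2-SVP.

How often such an estimate holds was counted on some computed cases of the class; for further cases it may hold less often.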